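Question: how high is the barrier of the step `C[C@@H:7]1[CH:2]=[CH:6][S:3]1>>C/[CH:7]=[CH:2]/[CH:6]=[S:3]` at each of the levels of theory applied to its saddle point, and how far do those numbers differ?

One bond has to be broken outright, S3-C7. Three others change their order as drawn: S3-C6 rises to a double bond, C2-C7 rises to a double bond, and C6-C2 drops to a single bond. Nothing new has to be joined, since every pair of atoms bonded in the product is already bonded in the reactant. The reactant `C[C@@H:7]1[CH:2]=[CH:6][S:3]1` is a ring of four atoms, S3, C6, C2 and C7, with the methyl group on C7. The product `C/[CH:7]=[CH:2]/[CH:6]=[S:3]` is an open chain, with the methyl group on C7 at one end and S3 at the other.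

As drawn, from left to right, this step is a four-electron ring opening of a 2H-thiete.

The saddle point of this step and the minima on both sides were optimised at B3LYP-D3(BJ)/def2-SVP in the gas phase. Two further levels, M06-2X/6-31G(d) and M06-2X/6-311+G(d,p), are single points on those geometries. What does each of these two levels do to the barrier? How high is the barrier at each of the three levels? And what does the reaction energy come to at each?

Barriers are counted from the reactant at its lowest located minimum; unless something else is named they are given in electronic energy, in the gas phase, at B3LYP-D3(BJ)/def2-SVP.

Take the shifts before the barriers themselves. In electronic energy in the gas phase, the change from B3LYP-D3(BJ)/def2-SVP to M06-2X/6-31G(d)//B3LYP-D3(BJ)/def2-SVP raises the barrier, counted from the reactant at its lowest located minimum, by 5.4 kcal/mol. The second single point comes next, and in electronic energy in the gas phase, the change from B3LYP-D3(BJ)/def2-SVP to M06-2X/6-311+G(d,p)//B3LYP-D3(BJ)/def2-SVP raises the barrier, counted from the reactant at its lowest located minimum, by 4.9 kcal/mol.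

Now the barriers, beginning with the optimisation itself, where the calculation gives a barrier in electronic energy above the reactant at its lowest located minimum at B3LYP-D3(BJ)/def2-SVP in the gas phase that comes to 20.8 kcal/mol. The first single point on this saddle point yields a barrier in electronic energy above the reactant at its lowest located minimum at M06-2X/6-31G(d)//B3LYP-D3(BJ)/def2-SVP in the gas phase that comes to 26.2 kcal/mol. The second single point yields a barrier in electronic energy above the reactant at its lowest located minimum at M06-2X/6-311+G(d,p)//B3LYP-D3(BJ)/def2-SVP in the gas phase that comes to 25.7 kcal/mol.

The two ends of the step remain, taken in the same order. The optimised minima have a reaction energy in electronic energy between the separate, relaxed molecules of the two sides at B3LYP-D3(BJ)/def2-SVP in the gas phase that comes to -11.0 kcal/mol. The first single point on them yields a reaction energy in electronic energy between the separate, relaxed molecules of the two sides at M06-2X/6-31G(d)//B3LYP-D3(BJ)/def2-SVP in the gas phase that comes to -7.5 kcal/mol. The second single point yields a reaction energy in electronic energy between the separate, relaxed molecules of the two sides at M06-2X/6-311+G(d,p)//B3LYP-D3(BJ)/def2-SVP in the gas phase that comes to -7.2 kcal/mol.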